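`Clc1ccc([C:3]2=[CH:9][C@H:10]3[CH:6]=[CH:5][C@@H:2]2[CH2:1][CH2:8]3)cc1`

Two bonds have to be broken, C10-C8 and C2-C1, and no pair of atoms that is unbonded in the reactant has to be joined, in the reaction `Clc1ccc([C:3]2=[CH:9][C@H:10]3[CH:6]=[CH:5][C@@H:2]2[CH2:1][CH2:8]3)cc1>>Clc1ccc(-[c:3]2[cH:9][cH:10][cH:6][cH:5][cH:2]2)cc1.[CH2:1]=[CH2:8]`. The step drawn here, read from left to right, is a retro-Diels-Alder loss of an alkene from a bicyclooctadiene to an arene.

The reactant is a bicyclic hydrocarbon with a para-chlorophenyl substituent. C2 and C10 are its two bridgeheads, and each carries one hydrogen. Three two-carbon bridges join them. In one, C3 is bonded to C2, C9 is bonded to C10, and C3 and C9 share a drawn double bond. In the second, C5 is bonded to C2, C6 is bonded to C10, and C5 and C6 share a drawn double bond. The third is saturated: two methylene carbons, C1 on C2 and C8 on C10.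

C3 carries the para-chlorophenyl group, while C9, C5 and C6 each carry one hydrogen. The chlorine-bearing ring has no bond on the list of those that change.

C10-C8 and C2-C1 tie the saturated bridge to the bridgeheads, and both break. C1-C8 rises to a double bond, and these two methylene carbons leave as ethene, `C=C`. C10-C9, C10-C6, C3-C2 and C2-C5, drawn as single bonds in the reactant, gain double-bond character. C9-C3 and C5-C6, drawn as double bonds in the reactant, become ring bonds of an arene.

What is new in the chlorobiphenyl `Clc1ccc(-[c:3]2[cH:9][cH:10][cH:6][cH:5][cH:2]2)cc1` is the benzene ring of C2, C3, C9, C10, C6 and C5: C3 bears the para-chlorophenyl group, and each of the five remaining ring carbons bears one hydrogen.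

Both barriers are electronic energies in the gas phase, counted from the reactant at its lowest located minimum, on geometries from B3LYP-D3(BJ)/def2-SVP. This step's barrier is 29.4 kcal/mol at B3LYP-D3(BJ)/def2-SVP and 35.5 kcal/mol at ωB97M-V/def2-TZVP: it moves by +6.1 kcal/mol. In its class, 78 steps computed alike, the same change comes to +6.8 kcal/mol in the median and to between +6.0 kcal/mol and +8.0 kcal/mol in eight of ten: this step lies inside that span. In eight of ten or more of these steps the class's median, added to the barrier at B3LYP-D3(BJ)/def2-SVP, gave the barrier at ωB97M-V/def2-TZVP to within 1.2 kcal/mol: on a next step of the class computed alike allow for that much. Held against this step: the sum, 36.2 kcal/mol, lies 0.7 kcal/mol from the barrier at ωB97M-V/def2-TZVP, 35.5 kcal/mol: inside the allowance.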